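Bonds first, read off `[CH2:5]=[O+:9][O-:8].O=C/[CH:4]=[CH:3]/C(F)(F)F>>O=C[C@H:4]1[CH2:5][O:9][O:8][C@@H:3]1C(F)(F)F`: C5-C4 and O8-C3 have to be made, C5-O9 drops to a single bond, and C4-C3 drops to a single bond.

The step drawn here, read from left to right, is a 1,3-dipolar cycloaddition of a carbonyl oxide to an alkene.

On the left, the carbonyl oxide is a chain of three atoms: C5 is a methylene end, double-bonded to the central O9, which carries the formal plus charge, and terminal O8 carries the formal minus charge. Its partner is an alkene with a carbon chain of four atoms: C4 bears a formyl group and one hydrogen, C3 bears a trifluoromethyl group and one hydrogen, and those two groups are drawn trans across C4-C3. On the right stands one neutral molecule, a five-membered ring of C3, C4, C5, O9 and O8, with its two oxygens adjacent. In that ring, C3 carries O8, the trifluoromethyl group and one hydrogen, and C4 carries C5, the formyl group and one hydrogen. Both of these carbons are drawn as stereocentres.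

Each reaction energy is taken between the separate, relaxed molecules of the two sides; the energies are electronic, in the gas phase; the two levels differ in how the energy is computed, not in the structures: the geometries are those of B3LYP-D3(BJ)/def2-SVP. This step's reaction energy is -59.9 kcal/mol at B3LYP/def2-SVP and -65.1 kcal/mol at B3LYP-D3(BJ)/def2-SVP; that is a shift of -5.2 kcal/mol. Over 241 counted steps of this class, the shift has its median at -5.2 kcal/mol; -6.5 kcal/mol to -4.5 kcal/mol holds eight of ten; among those counted, this step lies inside that span. On a further step of the class, the reaction energy at B3LYP-D3(BJ)/def2-SVP is estimated as the one at B3LYP/def2-SVP less 5.2 kcal/mol; 1.3 kcal/mol is the margin, as far as that span reaches from the median; what the margin covers is the shift's spread among the counted steps, not the error of either level. Worked on this step, -59.9 kcal/mol less 5.2 kcal/mol makes -65.1 kcal/mol: the value at B3LYP-D3(BJ)/def2-SVP, to the tenth.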